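Start with what's drawn. Two bicyclic ketones, `C[C:6]1=[C:5](c2ccco2)[C@H:9]2CC[C@@H:7]1[C:2]2=[O:1]` and `C[C:6]1=[C:5](c2cccc(F)c2)[C@@H:9]2CC[C@H:7]1[C:2]2=[O:1]`, each with the carbonyl carbon C2 as a bridge between C7 and C9. C5 and C6 carry the ring's double bond. C6 bears a methyl group, and C5 bears the group I'm varying: 2-furyl in one member, 3-fluorophenyl in the other. The whole step for the 2-furyl member: `C[C:6]1=[C:5](c2ccco2)[C@H:9]2CC[C@@H:7]1[C:2]2=[O:1]>>C[C:6]1=[CH:7]CC[CH:9]=[C:5]1c1ccco1.[C-:2]#[O+:1]`. C9-C2 and C7-C2 both break, so carbon monoxide leaves and a diene stays behind. C9-C5 and C6-C7 each rise to a double bond, C2-O1 rises to a triple bond, and C5-C6 drops to a single bond. The varied group touches neither breaking bond. It sits on C5, which is bonded to C9 and ends up inside the new diene.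

The forecaster reasoned that C5 would gain extended conjugation as the diene developed. It expected the 2-furyl group to donate electrons into that forming diene and to conjugate well with it. It reasoned that the 3-fluorophenyl group would withdraw electrons mildly and conjugate less well. The forecaster concluded that the 2-furyl member would have the lower barrier, and it guessed a size for the gap.

Barriers are counted from the reactant at its lowest located minimum; unless something else is named they are given in electronic energy, in the gas phase, at ωB97M-V/def2-TZVP//B3LYP-D3(BJ)/def2-SVP. Concerning the direction of the effect, the blind forecast that the 2-furyl member would have the lower barrier does not hold: the barrier in electronic energy above the reactant at its lowest located minimum at ωB97M-V/def2-TZVP//B3LYP-D3(BJ)/def2-SVP in the gas phase for the 2-furyl member, 41.0 kcal/mol, is higher than that for the 3-fluorophenyl member, 39.3 kcal/mol. The blind forecast of 2.0 kcal/mol for the gap by which the 2-furyl member would lie below the other, both barriers taken in electronic energy above the reactant at its lowest located minimum at ωB97M-V/def2-TZVP//B3LYP-D3(BJ)/def2-SVP in the gas phase, came out 3.7 kcal/mol too large. For the pair, the barrier in electronic energy above the reactant at its lowest located minimum at ωB97M-V/def2-TZVP//B3LYP-D3(BJ)/def2-SVP in the gas phase of the 2-furyl member lies 1.7 kcal/mol above that of the 3-fluorophenyl member.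

Now the two transition states. The bond orders are of Wiberg's kind, in the IAO basis and the charges are IAO charges, at B3LYP-D3(BJ)/def2-SVP. How far have C9-C2, the bond beside the varied group, and then C7-C2 come in each member, and what charge sits on C9, C7 and C2? The two members are about the same in the share of its change in bond order that C9-C2 has made, the share of its change in bond order that C7-C2 has made, the charge on C9, the charge on C7 and the charge on C2, all at the transition state. Along the path, the transition state is central in both members.

At the end of the step, with carbon monoxide gone and the diene formed, the reaction energy in electronic energy between the separate, relaxed molecules of the two sides at ωB97M-V/def2-TZVP//B3LYP-D3(BJ)/def2-SVP in the gas phase for the 2-furyl member, 11.2 kcal/mol, is higher than that for the 3-fluorophenyl member, 10.1 kcal/mol. One entry to keep for later is the energy at the geometry's own level, where the barrier in electronic energy above the reactant at its lowest located minimum at B3LYP-D3(BJ)/def2-SVP in the gas phase for the 3-fluorophenyl member, 36.5 kcal/mol, is lower than that for the 2-furyl member, 37.7 kcal/mol.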